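A student asks: which bonds have to be made and broken, and between which atoms, in `CCC(=O)[C:5]1=[CH:2][C@H:7](OC)[C:9]1=O>>CCC(=O)[C:5](/[CH:2]=[CH:7]\OC)=[C:9]=O`?

As drawn, from left to right, this step is an electrocyclic ring opening of a cyclobutenone to a vinylketene.

One bond breaks: C9-C7, the ring bond between the ketone carbon and the saturated carbon beside it. No bond forms between atoms that were apart in the reactant. C2-C7 rises to a double bond, C5-C2 drops to a single bond, and C9-C5 rises to a double bond.

The reactant is a cyclobutenone: a ring of four carbons that holds a ketone and a carbon-carbon double bond. C9 is the ketone carbon, bonded to C5 and C7. C5 carries the propanoyl group, an open-chain ketone outside the ring. C2 carries one hydrogen. C7 carries a hydrogen and a methoxy group, and it is the stereocentre of the molecule.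

The product is an open chain with no ring. C9 now has two double bonds, one to C5 and one to its oxygen, and this is the ketene unit. C5 carries the propanoyl group and C2 as well as C9. C7 stands at the end of the vinyl unit with its hydrogen and methoxy group, and it is a stereocentre no longer. As drawn, C5 and the methoxy oxygen stand cis across C2-C7.

By reaction energy is meant the difference between the minima at the two ends of the path; the geometries come from B3LYP-D3(BJ)/def2-SVP and stay the same at both levels; all energies are electronic energies in the gas phase. For this step the calculation gives a reaction energy of -17.0 kcal/mol at B3LYP-D3(BJ)/def2-SVP and of -13.2 kcal/mol at ωB97M-V/def2-TZVP: the reaction energy shifts by +3.8 kcal/mol. Among the 127 steps counted for this class, the same change of level shifts the reaction energy by +3.3 kcal/mol in the median, by +1.9 kcal/mol to +5.0 kcal/mol in eight of ten; this step is among those counted and lies inside that span. Given a further step of the class, the estimate of the reaction energy at ωB97M-V/def2-TZVP is the value at B3LYP-D3(BJ)/def2-SVP plus 3.3 kcal/mol, allowing 1.7 kcal/mol, that span's farthest reach from its median; the margin is on the shift between the two levels alone, not on how accurate either level is; the margin, 1.7 kcal/mol, is more than half of the median's 3.3 kcal/mol: the rule tells which way the reaction energy shifts rather than by how much. For this step the rule yields -17.0 kcal/mol plus 3.3 kcal/mol, that is -13.7 kcal/mol; the value computed at ωB97M-V/def2-TZVP is -13.2 kcal/mol, a gap of 0.5 kcal/mol, inside the margin; taken over unchanged, the value at B3LYP-D3(BJ)/def2-SVP would lie 3.8 kcal/mol from the one at ωB97M-V/def2-TZVP.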